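`[Rh+2:5]<-1<-2<-3<-4([O:6]C(=[O:3])C(C)(C)C)(<-[c]5([c]1(C)[c-]2([c]4([c]53C)C)C)C)<-[n:1]1c2c(c(-c3ccccc3)cc1-c1[cH:4]c(OC)ccc1)cccc2`

Begin at the metal. Rh5 sits on N1, the ring nitrogen of a quinoline, and the rest of that ligand fans out from there: the carbon next to N1 bears a methoxyphenyl ring, and a phenyl ring sits further round the same nitrogen-containing ring. Here is the whole step, start first and end second.

`[Rh+2:5]<-1<-2<-3<-4([O:6]C(=[O:3])C(C)(C)C)(<-[c]5([c]1(C)[c-]2([c]4([c]53C)C)C)C)<-[n:1]1c2c(c(-c3ccccc3)cc1-c1[cH:4]c(OC)ccc1)cccc2>>[Rh+2:5]1<-2<-3<-4<-5(<-[c]6([c]5([c]2([c]3(C)[c-]64C)C)C)C)(<-[O:6]=C(C(C)(C)C)[OH:3])<-[n:1]2c(-c3cccc([c:4]31)OC)cc(c1c2cccc1)-c1ccccc1`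

As drawn, the step is a metalation of an aromatic carbon by rhodium, with the proton passed to a bound carboxylate. Now the labels. At the start Rh5 carries pentamethylcyclopentadienyl and pivalate. Energies and structures were obtained with a neural network potential, OrbMol v2. An arrow marks a ligand atom that lends electrons to the metal, and neighbouring carbons with arrows are held side-on as one unit. Reading the end of the drawing against the start gives the moving atoms. By the drawing, Rh5-C4 and H4-O3 form, and C4-H4 breaks. C4 is the carbon of the methoxyphenyl ring that lies between the carbon carrying the quinoline and the carbon carrying the methoxy group, and H4 is the hydrogen on it. O3 is the carbonyl oxygen of the carboxylate, while O6 is its oxygen on Rh5 at the start. In the end drawing, the quinoline and the aryl ring share the metal as one chelating ligand, and the new acid stays on through O6.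

The drawing leaves several things open. What charge does the whole complex carry? The system bears a single positive charge, and the counterion was left out. Is C4 already near the metal before the step begins? At the start C4 touches Rh5, though the drawing shows no bond. How does that contact develop across the step? At the top Rh5-C4 stands at 2.19 Å; it is 2.49 Å at the outset and 2.03 Å at the finish. What does the hydrogen do on its way from C4 to O3? C4-H4 is 1.10 Å at the outset and 1.31 Å at the top. H4-O3 is 1.33 Å at the top and 0.99 Å at the finish. Does it travel in a line? The angle C4-H4-O3 measures 170° at the top. What happens to the oxygen on the metal meanwhile? Rh5-O6 is 2.05 Å at the outset, 2.10 Å at the top and 2.16 Å at the finish. How wide are the angles at the metal? At the top the angle N1-Rh5-C4 is 76°, at the finish 78°. At the top the angle O6-Rh5-C4 comes to 98°.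

Then the energies. OrbMol v2 approximates ωB97M-V/def2-TZVPD, and a small network trained at that level on like steps corrected its electronic energies. Where does the count begin? Opening the carboxylate chelate comes before this step and is not in the barrier. Gas-phase electronic energy is meant, counted from the first minimum. The step faces a 5.1 kcal/mol barrier. The barrier is that of a single starting conformer. The step ends 9.7 kcal/mol below its start. The profile also carries a return barrier of 14.8 kcal/mol. The electronic energies hold no zero-point energy, and a hydrogen moves in this step. Just this one step of the cycle was computed.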